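`[CH:4]#[N+:6][S-:2].C/[CH:9]=[N:5]/C>>C[C@@H:9]1[S:2][N:6]=[CH:4][N:5]1C`

`FC(F)(F)[C:4]#[N+:6][S-:2].C/[CH:9]=[N:5]/C>>C[C@H:9]1[S:2][N:6]=[C:4](C(F)(F)F)[N:5]1C`

One class holds both reactions shown: taken from left to right as drawn, either one is a 1,3-dipolar cycloaddition of a nitrile sulfide to an imine.

The single change between the two reactions lies on C4: the hydrogen member bears a hydrogen atom there, and the trifluoromethyl member bears a trifluoromethyl group. C4 is an atom whose bonds change, and the group stands directly on it on both sides of each reaction: on the left-hand side as the carbon end of the nitrile sulfide, on the right-hand side as a ring atom. On the left-hand side of each member stand two molecules. One is the nitrile sulfide, a chain of C4, N6 and S2 with a triple bond C4-N6, a positive formal charge on N6 and a negative formal charge on S2. The other is the imine, with a double bond N5-C9 and a methyl group on each of these two atoms. On the right-hand side stands one uncharged molecule, a five-membered ring. Its ring atoms run S2, N6, C4, N5, C9 and back to S2. The right-hand side has two bonds that the left-hand side lacks: C4-N5 and S2-C9. No bond is gone entirely: C4-N6 drops to a double bond, and N5-C9 drops to a single bond.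

Lower means further towards the negative; at 1.0 kcal/mol or less apart, two reaction energies are too close to call; reactants and products keep the structures optimised at B3LYP-D3(BJ)/def2-SVP, where their harmonic frequencies are computed as well; for both members the reaction energy is taken between the separate, relaxed molecules of the two sides, right-hand side less left-hand side; the reaction energies compared come from the single level B3LYP-D3(BJ)/def2-SVP, for the gas phase; in the free energies the temperature is 298.15 K and each molecule is an ideal gas at 1 atm; two molecules end as one in both reactions: translation and rotation are given up for vibration, a loss of entropy that the free energy counts and the electronic energy does not. In electronic energy the hydrogen member shows a reaction energy of -44.4 kcal/mol, the trifluoromethyl member one of -49.8 kcal/mol: the trifluoromethyl member is lower in reaction energy by 5.4 kcal/mol. The hydrogen member's reaction energy in free energy amounts to -28.3 kcal/mol, the trifluoromethyl member's to -31.4 kcal/mol: the trifluoromethyl member is lower in reaction energy by 3.1 kcal/mol. Subtracting the hydrogen member's reaction energy from the trifluoromethyl member's gives the energy of a formal exchange: the trifluoromethyl member's reaction forwards, the hydrogen member's backwards. From electronic energy to free energy, +16.1 kcal/mol is the shift of the hydrogen member's reaction energy and +18.4 kcal/mol that of the trifluoromethyl member's; the difference was -5.4 kcal/mol and becomes -3.1 kcal/mol: a change of 2.3 kcal/mol. From 56 reactions of this class 67 pairs were formed and counted: the median sizes are 17.4 kcal/mol for the shift of a reaction energy and 0.6 kcal/mol for the change of a difference; in eight pairs out of ten the change stays at 2.0 kcal/mol or less; a lower member is named in electronic energy in 51 pairs; in free energy that member stays lower in 47, gives way in none, and the call is too close in 4; this pair is part of that count. For a pair of the class that was not counted, estimate the difference in free energy by the one in electronic energy; eight times out of ten the two lie within 2.0 kcal/mol; of the 51 ranked pairs the ranking survives in 47; the 0.6 kcal/mol of a difference compares with 17.4 kcal/mol for a reaction energy on its own: at least double; agreement between the two settings is counted; the accuracy of the harmonic treatment is a separate matter. Carried over unchanged, this pair's difference would be off by 2.3 kcal/mol, outside the 2.0 kcal/mol allowed; the ranking is the same both times: the trifluoromethyl member lies lower in electronic energy and in free energy.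

How often such an estimate holds was counted on some computed cases of the class; for further cases it may hold less often.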